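All that lay open before the calculation was the drawing of the reaction, `C[NH:1][CH2:2][CH:8](N)[N:3]=O>>N[CH:8]=[CH2:2].C[NH:1][N:3]=O`, with the list of bonds that change, the level and the medium; no computed number of any kind was in view. The drawing can be read atom by atom. N1 bears a methyl group and a hydrogen and is joined to C2. C2 is a methylene carbon joined to C8. C8 bears an amino group, a hydrogen and the nitroso group, which it holds through N3. Two fragments stand on the right: one holds C8, C2 and the amino group, and the other holds N1, N3, the methyl group and the nitroso oxygen. N1-N3 forms, C8-N3 and C2-N1 break, and C8-C2 rises to a double bond.

The forecaster pictured a four-center fragmentation. It reasoned that N1, C2, C8 and N3 would have to stand in a four-membered array at the transition state. The forecaster judged that breaking two carbon-nitrogen bonds through such an array would be costly. The forecaster reasoned that the lone pair of N1 would reach toward the electrophilic N3, and that the amino group on C8 would stabilize the developing double bond. The forecaster concluded that this help would take the barrier somewhat below the usual cost of such fragmentations. It expected C8-N3 to be stretched yet still partly bound. It expected N1-N3 to be a little shorter than that breaking bond under the lone-pair attraction. The forecaster concluded that all these bonds would be partly changed at the saddle point, and that the transition state would be central.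

In the calculation, the path runs in one stage, and the saddle point carries a single imaginary frequency of 535i cm-1. The starting geometry has a C8-N3 distance of 1.52 Å at the reactant end of the path and a C2-N1 distance of 1.44 Å. The nitrogen-nitrogen contact shows an N1-N3 distance of 1.31 Å at the product end of the path and an N1-N3 distance of 1.81 Å at the transition state. The forecast of 1.95 Å for N1-N3 is 0.14 Å longer than the calculated value and counts as a hit. The bond that joins the nitroso group to its carbon comes out with a C8-N3 distance of 2.13 Å. The forecast of 2.05 Å for C8-N3 is 0.08 Å shorter than the calculated value and counts as a hit. The optimised saddle point also has a C2-N1 distance of 2.00 Å. The motion along the imaginary mode divides among the three bonds. C2-N1 makes up 70% of the stretching of the three forming and breaking bonds in the imaginary mode, C8-N3 makes up 20% of the stretching of the three forming and breaking bonds in the imaginary mode, and N1-N3 makes up 11% of the stretching of the three forming and breaking bonds in the imaginary mode.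

The next question is how far each bond has changed, and bond orders are Wiberg bond orders in the IAO basis and charges are IAO charges, at B3LYP-D3(BJ)/def2-SVP. The saddle point has a bond order of 0.69 for N1-N3 at the transition state, a bond order of 0.33 for C8-N3 and a bond order of 0.40 for C2-N1. The carbon-carbon link between the two fragments' future partners shows a bond order of 1.35 for C8-C2. N1-N3 stands at 50% of its change in bond order, C8-N3 stands at 64% of its change in bond order, and C2-N1 stands at 62% of its change in bond order. On average the three forming and breaking bonds stand at 59% of their change in bond order, and the computed structure has a synchronicity of 0.93 at the transition state. Concerning the look of the transition state, the blind forecast that the transition state would be central holds: this is a central transition state.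

The charges on the atoms that exchange partners come next. C8 carries a charge of 0.04 e on C8 at the reactant end of the path and a charge of -0.07 e on C8 at the transition state. N3 carries a charge of 0.05 e on N3 at the reactant end of the path and a charge of 0.07 e on N3 at the transition state. N1 carries a charge of -0.38 e on N1 at the reactant end of the path and a charge of -0.33 e on N1 at the transition state.

Two energies complete the account, and energies are given in electronic energy at M06-2X/def2-TZVP//B3LYP-D3(BJ)/def2-SVP in the gas phase, unless something else is named, and a barrier is counted from the minimum at the reactant end of the path. The step as a whole comes with a 3.3 kcal/mol reaction energy in electronic energy between the minima at the two ends of the path at M06-2X/def2-TZVP//B3LYP-D3(BJ)/def2-SVP in the gas phase. The climb to the saddle point amounts to a 71.3 kcal/mol barrier in electronic energy above the minimum at the reactant end of the path at M06-2X/def2-TZVP//B3LYP-D3(BJ)/def2-SVP in the gas phase. The blind forecast of 38.0 kcal/mol for the barrier in electronic energy above the minimum at the reactant end of the path at M06-2X/def2-TZVP//B3LYP-D3(BJ)/def2-SVP in the gas phase lies 33.3 kcal/mol under the calculated value.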